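Study notes, one substitution step. The forecaster could see the two structures, the bonds that change, the level and the medium. What it could not see was any number from the calculation.

The reaction as drawn: `c12c(Cl)[c:1]([O-:8])c(c(c2nnc(N)c1C(OC)=O)C)C.Fc1ccc(cc1)[CH2:6][Br:7]>>c1(Cl)c2c(nnc(c2C(OC)=O)N)c(c(C)[c:1]1[O:8][CH2:6]c1ccc(F)cc1)C.[Br-:7]`

The change drawn is an SN2 attack on an alkyl halide by an aryloxide.

Reading the drawing: in the substrate, O8 sits on C1 and carries the formal negative charge. C1 lies between a methyl-bearing carbon and a chlorine-bearing carbon. The fused ring system also carries two adjacent ring nitrogens, an amino group and an ester group. In the fluorobenzyl bromide, C6 is a methylene carbon bearing Br7, with fluorine para to it on the ring. O8-C6 forms and C6-Br7 breaks.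

The forecaster pictured O8 attacking C6 from the back, opposite the departing bromide. The forecaster reasoned that the ring system and the chlorine would pull charge away from the oxygen. That should make O8 a weak nucleophile and raise the barrier. Against that, the benzylic position should lower the barrier because the ring would conjugate with the orbital developing at C6. Bromide was thought to be a good leaving group. From this balance the forecaster guessed a single figure for the barrier. It expected C6-Br7 to be clearly stretched at the saddle point. It also expected O8-C6 to remain well longer than the final bond because the nucleophile would be weak, a mistaken reason, since by the Hammond postulate a weaker nucleophile tends to give a later saddle point with a shorter forming bond.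

The neural network potential OrbMol v2 yielded the structures and energies.

Gas-phase electronic energy is meant, measured from the partners' complex, unless noted.

For the height of this step, the computation shows a 19.8 kcal/mol barrier. The blind forecast of 15.0 kcal/mol for the barrier ended up 4.8 kcal/mol too low. The path began from one initial conformer.

Now the saddle point itself. The computed structure has O8-C6-Br7 at 165° in the transition structure. GFN2-xTB yielded the Wiberg bond orders and the charges. This structure carries an O8-C6 bond order of 0.37 at the transition state, a C6-Br7 bond order of 0.38 and a C1-O8 bond order of 1.31. On the charges, the substrate has given up charge at the saddle point, and the fluorobenzyl bromide has taken up charge at the saddle point.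

For the breaking bond, the calculation pairs C6-Br7 measuring 1.98 Å in the path's first minimum with C6-Br7 of length 2.61 Å in the transition state. The guess of 2.40 Å for C6-Br7 came out 0.21 Å too short.

For the forming bond, the computed structures pair O8-C6 measuring 1.98 Å in the transition structure with O8-C6 of length 1.46 Å at the path's end. The blind guess of 2.00 Å for O8-C6 at the saddle point lay 0.02 Å too long. The potential was built to copy ωB97M-V/def2-TZVPD.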